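The bonds that have to be made and broken are read off the reaction as drawn: `CC(=O)[N-:9]/[N+:5](C)=[N:2]/C.C[CH:6]=[CH2:7]>>CC(=O)[N:9]1[N:5](C)[N:2](C)[C@H:6](C)[CH2:7]1`. As drawn, from left to right, this step is a 1,3-dipolar cycloaddition of an azimine to an alkene. Two bonds form, N2-C6 and N9-C7. N2-N5 drops to a single bond, and C6-C7 drops to a single bond, with both atom pairs staying joined. The azimine is an open chain of three nitrogens. Its end atom N9 carries the negative formal charge and an acetyl group; the middle atom N5 carries the positive formal charge and a methyl group; the other end atom N2, double-bonded to N5, carries a second methyl group. The alkene is propene, in which C6 bears a methyl group and one hydrogen, and C7 is the methylene end. The product is a neutral five-membered ring of three adjacent nitrogens and two carbons. In it, C6 is a stereocentre with the configuration drawn. Every barrier is taken from the separated molecules; one level serves throughout, B3LYP-D3(BJ)/def2-SVP, and the energies are electronic; no structure was relaxed in a solvent model: each such model acts on the gas-phase geometries as they are. From the gas phase to a conductor-like polarizable continuum model of toluene this step's barrier goes from 6.0 kcal/mol to 8.0 kcal/mol; the shift with the change of medium is +2.0 kcal/mol. Looking at all 203 counted steps of this class, the median of the shifts is +2.3 kcal/mol, and +1.0 kcal/mol to +3.5 kcal/mol is the span of eight in ten; this step belongs to those counted and lies within that span. With a further step of the class in view, add 2.3 kcal/mol to the value in the gas phase, and the result estimates that step's barrier in the conductor-like model of toluene, the margin being 1.3 kcal/mol, the farthest that the span runs from its median; the margin speaks of the shift alone and leaves open whether the continuum model is right; more than half of the median shift is margin here (1.3 kcal/mol of 2.3 kcal/mol): the direction carries to a further step, the size much less so. Taking this step as the case, 6.0 kcal/mol plus 2.3 kcal/mol is 8.3 kcal/mol, and the calculation in the conductor-like model of toluene has 8.0 kcal/mol; the two lie 0.3 kcal/mol apart, inside the margin; without the 2.3 kcal/mol of the rule the gap is 2.0 kcal/mol. On the same geometries the more reliable ωB97M-V/def2-TZVP gives this step a gas-phase barrier of 13.0 kcal/mol.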